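The bonds to be made and broken between the labelled atoms are read from the reaction as drawn: `C/[N:8]=[N+:7](\C)[N-:2]c1ccc(Br)cc1.Cl[C:6]#[CH:9]>>C[N:8]1[N:7](C)[N:2](c2ccc(Br)cc2)[C:6](Cl)=[CH:9]1`. The step drawn here, read from left to right, is a 1,3-dipolar cycloaddition of an azimine to an alkyne. Two bonds form, N8-C9 and N2-C6. The alkyne bond C9-C6 drops to a double bond, and N8-N7 drops to a single bond. As drawn, no bond breaks outright. The azimine is an open chain of three nitrogen atoms, N8, N7 and N2. N8 bears a methyl group and is joined by a double bond to N7. N7, the middle atom of the chain, bears a second methyl group and carries the formal positive charge. N2, the other end of the chain, carries the formal negative charge and bears a para-bromophenyl group. The alkyne consists of two carbon atoms joined by a triple bond, with chlorine on C6 and hydrogen on C9. The two ends of the nitrogen chain are the atoms that take up the alkyne carbons: the methyl-bearing end N8 bonds to the hydrogen-bearing carbon C9, and the aryl-bearing end N2 bonds to the chlorine-bearing carbon C6. At the saddle point the reacting atoms N8, N7, N2, C6 and C9 form a ring of five atoms. What is new in the product is a neutral ring of five atoms, three nitrogen atoms in a row and two carbon atoms, in which C6, with its chlorine, and C9, with its hydrogen, share the ring's double bond.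

Barriers from the separated molecules, in electronic energy, in the gas phase, on geometries optimised at B3LYP-D3(BJ)/def2-SVP. From B3LYP/def2-SVP to B3LYP-D3(BJ)/def2-SVP this step's barrier goes from 20.9 kcal/mol to 11.8 kcal/mol: by -9.1 kcal/mol. Eight of ten of the 255 steps of its class computed alike show a move between -10.2 kcal/mol and -7.4 kcal/mol, with a median of -8.8 kcal/mol: this step lies inside that span. What to allow for on a next step of this class computed alike: 1.4 kcal/mol around the barrier at B3LYP/def2-SVP with the class's median added, as in eight of ten or more of these steps. On this step itself 20.9 kcal/mol with the median added gives 12.1 kcal/mol, 0.3 kcal/mol from the 11.8 kcal/mol at B3LYP-D3(BJ)/def2-SVP: within that allowance.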